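The forecaster saw the drawn structures, the list of bonds that change, the level and the medium, and it saw no number from the calculation. That is the position of a chemist with a pencil and a sketch of the molecule.

The reaction as drawn is `COc1c[n:6][c:3]([N:9]=[N+:4]=[N-:5])s1>>COc1c[n:6]2[c:3](s1)[n:9][n:4][n:5]2`. The step drawn here, read from left to right, is an azide-tetrazole ring closure.

On the left stands a five-membered ring that holds sulfur, N6 and C3. C3 sits between the sulfur and N6 and carries the azide chain N9, N4, N5. A methoxy group stands on the ring carbon at the other side of the sulfur. On the right, N5 at the end of the chain is tied to the ring nitrogen N6. The one new bond is N6-N5, and nothing breaks as drawn. The product has a second five-membered ring, made of four nitrogens and one carbon, fused to the first.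

The forecaster reasoned that N6 would attack N5 in a thermally allowed closure of six electrons. It reasoned that no bond had to break, and that the azide only had to bend while the pi system shifted. It thought that this should keep the barrier down. The methoxy group should push electron density into the ring and raise the lone pair on N6, which should help the attack. The forecaster expected the thiazole ring to give up part of its ring character at the transition state, and it expected that loss to raise the barrier. The forecaster pictured the azide strongly bent at the transition state. It judged that the new bond would be clearly within bonding range there and still well short of a full bond. The forecaster guessed a figure for the barrier and a figure for N6-N5 at the transition state. It concluded that the transition state would be central.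

Now the calculation. It locates a saddle point with a single imaginary frequency of 290i cm-1. The path runs in one stage.

For the height of that climb, energies are given in electronic energy at ωB97M-V/def2-TZVP//B3LYP-D3(BJ)/def2-SVP in the gas phase, unless something else is named, and a barrier is counted from the minimum at the reactant end of the path. The closure of this azide needs a barrier in electronic energy above the minimum at the reactant end of the path at ωB97M-V/def2-TZVP//B3LYP-D3(BJ)/def2-SVP in the gas phase that comes to 21.0 kcal/mol. The blind forecast of 22.0 kcal/mol for the barrier in electronic energy above the minimum at the reactant end of the path at ωB97M-V/def2-TZVP//B3LYP-D3(BJ)/def2-SVP in the gas phase lies 1.0 kcal/mol over the calculated value and counts as a hit. For the whole step the calculation gives a reaction energy in electronic energy between the minima at the two ends of the path at ωB97M-V/def2-TZVP//B3LYP-D3(BJ)/def2-SVP in the gas phase that comes to -2.4 kcal/mol.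

Next comes the new bond itself. The optimised structure has N6-N5 measuring 1.95 Å at the transition state. As for that distance, the forecast of 2.00 Å for N6-N5 is 0.05 Å longer than the calculated value and counts as a hit. The closed ring then has N6-N5 measuring 1.35 Å at the product end of the path.

Turning to the bonds and atoms, the charges are IAO charges and the bond orders are of Wiberg's kind, in the IAO basis, at B3LYP-D3(BJ)/def2-SVP. The two ends of the new bond are worth a look. The calculation places -0.31 e on N6 at the reactant end of the path and -0.21 e on N6 at the transition state. At the azide end it places -0.13 e on N5 at the reactant end of the path and -0.05 e on N5 at the transition state.

Now the bonds around the closing ring. The computed structure shows an N6-N5 bond order of 0.48 and a C3-N9 bond order of 1.23. The two remaining bonds on the list come in with an N4-N5 bond order of 2.08 and an N6-C3 bond order of 1.47. N6-N5 has covered 39% of the way to its product bond order. The blind forecast that the transition state would be central does not hold: the transition state is early.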